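In `[BH3-:3][NH3+:5].N#Cc1ccc([C:7](C2CC2)=[O:4])cc1>>[BH2:3][NH2:5].N#Cc1ccc([C@@H:7](C2CC2)[OH:4])cc1`, the bonds to make are H5-O4 and H3-C7, and the bonds to break are H5-N5 and B3-H3. As drawn, from left to right, this step is a transfer of two hydrogens from an amine borane to a carbonyl group.

Each side of the arrow holds two molecules. The amine borane on the left, `[BH3-:3][NH3+:5]`, has boron B3 bonded to nitrogen N5, with three hydrogens on each of these atoms. As drawn, B3 carries a formal negative charge and N5 a formal positive charge. H3 is one of the three hydrogens on B3, and H5 is one of the three on N5. The second reactant is a ketone, `N#Cc1ccc([C:7](=[O:4])C2CC2)cc1`. Its carbonyl carbon C7 has three neighbours: O4, a cyclopropyl ring of three carbons, and a benzene ring. That benzene ring has a cyano group at the position opposite C7. O4 is bonded to C7 alone and bears no hydrogen.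

On the right, the boron-nitrogen product is `[BH2:3][NH2:5]`. B3 and N5 have two hydrogens each, and the drawing gives neither atom a formal charge. The other product is the alcohol `N#Cc1ccc([C@H:7]([OH:4])C2CC2)cc1`. C7-O4 drops to a single bond, and O4 is now a hydroxyl oxygen carrying the former H5. C7 has four different groups: the former H3, the hydroxyl oxygen, the cyclopropyl ring and the substituted benzene ring. It is drawn as a stereocentre with one configuration.

Only the level of the energy changes: the geometries are those of B3LYP-D3(BJ)/def2-SVP; by reaction energy is meant the difference between the separate, relaxed molecules of the two sides; electronic energies in the gas phase are used throughout. At M06-2X/def2-TZVP this step's reaction energy is -19.4 kcal/mol; at ωB97M-V/def2-TZVP it is -17.4 kcal/mol; the shift is +2.0 kcal/mol. For this class (296 counted steps), the median shift is +2.3 kcal/mol and eight of ten fall between +2.0 kcal/mol and +2.7 kcal/mol; this step is among those counted and lies at the lower end of that span. As to a further step of the class, add 2.3 kcal/mol to its reaction energy at M06-2X/def2-TZVP to estimate the one at ωB97M-V/def2-TZVP, allowing 0.4 kcal/mol, that span's farthest reach from its median; what the margin covers is the shift's spread among the counted steps, not the error of either level. This step by the rule: -19.4 kcal/mol plus 2.3 kcal/mol comes to -17.1 kcal/mol; at ωB97M-V/def2-TZVP the calculation gives -17.4 kcal/mol, 0.3 kcal/mol away, inside the margin.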